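In `C[C@H:3]([CH2:5]C#N)[O:9][CH:7]=[O:2]>>C/[CH:3]=[CH:5]/C#N.[O:9]=[CH:7][OH:2]`, C3 carries a methyl group and the formate oxygen O9, and its neighbour C5 carries the cyano group and H5. The carbonyl oxygen O2 stands two bonds from O9, through C7. As drawn, from left to right, this step is an ester pyrolysis (syn elimination of an acid from a carboxylic or carbonic ester).

What must change? H5 moves from C5 to O2: H5-O2 forms, while H5-C5 and C3-O9 break. C5-C3 rises to a double bond, O9-C7 rises to a double bond and C7-O2 drops to a single bond. The six atoms O2, C7, O9, C3, C5 and H5 make up the ring of the transition state.

What should the two groups do? The forecaster reasoned that the cyano group would acidify H5 and help its transfer. It expected the methyl group to stabilise the positive character developing on C3. The forecaster concluded that both features would put the barrier below that of the same ester without them.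

How should the bonds share the work? The forecaster argued that cleavage of C3-O9 would be the driving change. It expected C3-O9 to change before H5-O2, and it thought the methyl group would reinforce that order. With the cleavage advanced and the hydrogen transfer incomplete, the transition state should be central. The forecaster thought the motions would be coupled, so the path should run in one stage with no intermediate.

For the numbers to come, the level is B3LYP-D3(BJ)/def2-SVP in the gas phase and the energies are given in electronic energy, unless something else is named; a barrier is counted from the minimum at the reactant end of the path. The bond orders are of Wiberg's kind, in the IAO basis and the charges are IAO charges. The atoms to watch are H5, O2, C5, C3 and O9. At 5% of the stretch of the path in which the bonds change the electronic energy at B3LYP-D3(BJ)/def2-SVP in the gas phase is 12.3 kcal/mol above the minimum at the reactant end of the path, with H5-O2 at 1.77 Å (bond order 0.06), H5-C5 at 1.10 Å (0.84), C3-O9 at 1.55 Å (0.85).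

Where does the transition state lie? The transition state comes at 48% of the stretch of the path in which the bonds change. The blind forecast that the transition state would be central holds: judged by how far the bond changes have come at the transition state, 54% on average (under 40% early, over 60% late), the transition state is central; the per cent of the stretch says where it lies on the way, which is another measure.

How high is the climb to it? The calculation gives a barrier of 44.2 kcal/mol in electronic energy above the minimum at the reactant end of the path at ωB97M-V/def2-TZVP//B3LYP-D3(BJ)/def2-SVP in the gas phase. Beside it stands a barrier of 39.9 kcal/mol in electronic energy above the minimum at the reactant end of the path at B3LYP-D3(BJ)/def2-SVP in the gas phase. The blind forecast of 41.0 kcal/mol for the barrier in electronic energy above the minimum at the reactant end of the path at B3LYP-D3(BJ)/def2-SVP in the gas phase came out 1.1 kcal/mol too high, which counts as a hit.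

Which comes first along the path, C3-O9 or H5-O2? C3-O9 reaches half of its change at 48% of the stretch of the path in which the bonds change, and H5-O2 reaches half of its change at 47% of that stretch. The blind forecast that C3-O9 would change before H5-O2 along the path stays open: the calculation does not settle it.

Does the path break into stages? The forecast that the path would run in one stage holds: along the path the bonds change in one stage.

One further point speaks for H5 and C3-O9. At 50% of the stretch of the path in which the bonds change the electronic energy at B3LYP-D3(BJ)/def2-SVP in the gas phase is 39.6 kcal/mol above the minimum at the reactant end of the path, with H5-O2 at 1.17 Å (bond order 0.49), H5-C5 at 1.46 Å (0.33), C3-O9 at 1.89 Å (0.41).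

The point at 50% of that stretch is not the path's end: its energy stands 30.0 kcal/mol above the minimum at the product end of the path. The step carries a reaction energy in electronic energy between the minima at the two ends of the path at B3LYP-D3(BJ)/def2-SVP in the gas phase that comes to 9.6 kcal/mol.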